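On seeing the structures, the forecaster thought of a ring closure in which the four carbons of the five-membered oxygen ring would add across a double bond of the six-membered ring. The drawn structures allow that much to be stated plainly. Partner A is `Cl[c:3]1[cH:4][cH:7][cH:9]o1`, which bears C3, C4, C7 and C9, and partner B is `O=C1[CH:1]=[CH:5]C(=O)C(Cl)=C1`, which bears C1 and C5. The whole change is `Cl[c:3]1o[cH:9][cH:7][cH:4]1.O=C1C=C(Cl)C(=O)[CH:5]=[CH:1]1>>O=C1C=C(Cl)C(=O)[C@H:5]2[C@@:3]3(Cl)O[C@H:9]([CH:7]=[CH:4]3)[C@@H:1]12`. C3-C5 forms and C9-C1 forms, so an oxygen-bridged bicycle is built onto the six-membered ring. C3 bears a chlorine and C9 bears a hydrogen. C5 and C1 each stand next to a carbonyl group, and the second chlorine sits on the other double bond of that ring.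

The forecaster reasoned that a double bond flanked by two carbonyl groups should accept electrons readily, and that the oxygen ring would do the donating. It reasoned that the oxygen ring should be a reluctant reactant, because it would have to give up its cyclic stabilisation on the way to the saddle point. The chlorine on C3 was thought to dull that ring further, while the chlorine on the other ring was expected to add a small pull only. The forecaster assumed that the loss of translational and rotational freedom would add heavily to a free energy counted from separate molecules. From these considerations the forecaster concluded that the barrier should not be small.

For the geometry, the forecaster argued that the chlorine on C3 would polarise the oxygen ring, so that C9 should carry the greater donor character. C9-C1 was therefore expected to be the shorter contact, and C3-C5 was expected to be the longer one by a clear margin. The forecaster judged that the new bonds would still be far from their final lengths while the oxygen ring would already be deformed, and it concluded that the saddle point should lie centrally between the two sides.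

The calculation locates a transition state of exo shape in which the reacting atoms form a ring of six atoms, and it has a single imaginary frequency of 496i cm-1. The optimised structure has C3-C5 at 2.27 Å at the transition state. For this contact, the forecast of 2.55 Å for C3-C5 came out 0.28 Å too long. The other new bond appears as C9-C1 at 1.96 Å. The forecast of 2.10 Å for C9-C1 came out 0.14 Å too long, which counts as a hit. For reference, the path ends with C3-C5 at 1.60 Å at the product end of the path and C9-C1 at 1.58 Å.

How far the bonding has changed at the saddle point is a question for bond orders, and a convention is needed: bond orders are Wiberg bond orders in the IAO basis and charges are IAO charges, at B3LYP-D3(BJ)/def2-SVP. In these terms, C3-C5 has made 38% of its change in bond order at the transition state, and C9-C1 has made 56% of its change in bond order. On average the two forming bonds stand at 47% of their change in bond order. Inside the oxygen ring the computed structure shows C4-C7 with a bond order of 1.61 and C3-C4 with a bond order of 1.23. As to where the saddle point lies between the two sides, the blind forecast that the transition state would be central holds: the transition state is central. The charge count says that partner A has given up 0.21 e of charge at the transition state.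

What remains is the height of the climb. On the energies, unless something else is named, an energy here is a free energy (low modes after Grimme, 1 M) at PBE0-D3(BJ)/def2-TZVP on geometries from B3LYP-D3(BJ)/def2-SVP in the gas phase, and a barrier is counted from the separated molecules. A breakdown of the electronic part is available: the 23.6 kcal/mol of electronic energy to distort partner A, the 14.1 kcal/mol of electronic energy to distort partner B and the electronic interaction energy of -26.0 kcal/mol between them add up to the barrier of 11.7 kcal/mol in electronic energy above the separated molecules at B3LYP-D3(BJ)/def2-SVP in the gas phase. The reaction itself comes with a reaction energy of 2.9 kcal/mol in free energy (low modes after Grimme, 1 M) between the separate, relaxed molecules of the two sides at PBE0-D3(BJ)/def2-TZVP//B3LYP-D3(BJ)/def2-SVP in the gas phase. The saddle point stands at a barrier of 24.5 kcal/mol in free energy (low modes after Grimme, 1 M) above the separated molecules at PBE0-D3(BJ)/def2-TZVP//B3LYP-D3(BJ)/def2-SVP in the gas phase. Regarding this quantity, the blind forecast of 27.0 kcal/mol for the barrier in free energy (low modes after Grimme, 1 M) above the separated molecules at PBE0-D3(BJ)/def2-TZVP//B3LYP-D3(BJ)/def2-SVP in the gas phase came out 2.5 kcal/mol too high.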